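Which bonds have to be made and broken, atom by atom, in the step `[H]/N=[CH:2]/[C:5](C)(C)C.N[OH:9]>>C[CH:5](C)C.[H]/N=[CH:2]/[O:9]N`, and what barrier does that step carry? In this step, as in every member of its class, a carbon-hydrogen bond forms, a carbon-oxygen bond forms, a carbon-carbon bond breaks and a hydrogen-oxygen bond breaks; the members are steps that start from two molecules, all from a public data set and recomputed here. Membership goes by the changing bonds and by which of them share an atom, not by what else the molecules bear; the largest member has 10 non-hydrogen atoms. The bonds in question are these: C5-H9 forms, C2-O9 forms, H9-O9 breaks and C5-C2 breaks. One molecule, `[H]/N=[CH:2]/[C:5](C)(C)C`, is an imine. Its carbon C2 carries one hydrogen, a double bond to a nitrogen that bears one hydrogen of its own, and a single bond to C5. C5 is the central carbon of a tert-butyl group: besides C2 it holds three methyl groups, and it bears no hydrogen. The partner, `N[OH:9]`, is hydroxylamine. Its oxygen O9 holds H9 on one side and an amino group on the other. Both molecules are neutral and open-chain. At the saddle point C5, H9, O9 and C2 make up a ring of four atoms. In the products C5 bears the former H9 beside its three methyl groups, as isobutane, `CC(C)C`. C2 now bears O9 beside its hydrogen and its imine nitrogen, in `[H]/N=[CH:2]/[O:9]N`, where O9 links C2 to the amino group. One level throughout, B3LYP-D3(BJ)/def2-SVP, geometries and harmonic frequencies included; 298.15 K, ideal gases at 1 atm each; in this class two molecules meet at the saddle point; each barrier is taken from the separated molecules. To reach a free energy of activation the electronic barrier is corrected for zero-point energy, for thermal enthalpy and, through minus the temperature times its change, for entropy. A correction of +8.1 kcal/mol leads from this step's barrier of 76.0 kcal/mol in electronic energy to 84.1 kcal/mol in free energy. At the saddle point the two partners travel and tumble as one body; the free motion that is lost shows in the entropy term, +11.7 kcal/mol by itself. 66 steps counted for the class: a median correction of +7.8 kcal/mol, four in five between +6.5 kcal/mol and +9.8 kcal/mol; this step's correction lies inside that range. To estimate a further step of this class, add 7.8 kcal/mol to its electronic barrier and expect to be within 2.0 kcal/mol, as for at least four in five counted steps. Checked on this step itself: 83.8 kcal/mol from the rule, 84.1 kcal/mol from the calculation, a distance of 0.3 kcal/mol, inside the margin. B3LYP-D3(BJ)/def2-SVP puts this step's electronic barrier too low: on the same geometries ωB97M-V/def2-TZVP gives 86.0 kcal/mol.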